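All that the forecaster could see were the structures, the bonds that change, the level and the medium. It could see no number from the calculation. The step as drawn is `CO/[CH:8]=[CH:9]/CCC/[CH:3]=[CH:4]/[C:1](F)=[CH2:5]>>CO[C@H:8]1[CH2:5][C:1](F)=[CH:4][C@H:3]2CCC[C@@H:9]21`. As drawn, from left to right, this step is an intramolecular Diels-Alder reaction.

What can be read off the drawing? C8 carries the methoxy group and is double-bonded to C9. C1 carries the fluorine, inside the four-carbon unit C5, C1, C4, C3. A three-carbon chain links C3 to C9. The new bonds C5-C8 and C3-C9 form. C1-C4 rises to a double bond, and C5-C1, C4-C3 and C8-C9 each drop to a single bond. The product holds a six-membered ring bearing the fluorine, fused to a five-membered ring. The path in question has a trans ring fusion at its saddle point.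

What should that saddle point look like? The forecaster reasoned that the three-carbon chain would pull C3 and C9 close together. It expected C3-C9 to be the more advanced of the two new bonds. It thought that the methoxy group on C8 and the remote position of C5 would hold C5-C8 back. The forecaster concluded that with one bond advanced and the other still long the transition state would be central.

How high should the barrier be? The forecaster judged both partners to be modestly activated. It reasoned that the chain would remove much of the entropic cost. It expected a trans fusion on so short a chain to add a cost of its own.

How long are the two new bonds at the saddle point? The optimised structure has a C3-C9 distance of 2.13 Å at the transition state. The forecast of 2.15 Å for C3-C9 is 0.02 Å longer than the calculated value and counts as a hit. The other new bond comes out as a C5-C8 distance of 2.32 Å. The forecast of 2.45 Å for C5-C8 is 0.13 Å longer than the calculated value and counts as a hit. For comparison, the finished bonds stand at a C3-C9 distance of 1.53 Å at the product end of the path and a C5-C8 distance of 1.54 Å.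

How far has the bonding changed by then? The charges are IAO charges and the bond orders are of Wiberg's kind, in the IAO basis, at B3LYP-D3(BJ)/def2-SVP. Within the four-carbon unit stand C1-C4 with a bond order of 1.35 at the transition state, C5-C1 with a bond order of 1.47 and C4-C3 with a bond order of 1.42. The remaining bond comes to C8-C9 with a bond order of 1.41. The two new bonds appear as C3-C9 with a bond order of 0.42 and C5-C8 with a bond order of 0.34. C3-C9 has made 42% of its change in bond order, and C5-C8 has made 35% of its change in bond order. On average the two forming bonds stand at 39% of their change in bond order, with a synchronicity of 0.91 at the transition state. The blind forecast that the transition state would be central does not hold: the saddle point is early.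

Where does charge sit on the four carbons that bond? The path takes C5 with a charge of -0.37 e at the reactant end of the path to C5 with a charge of -0.35 e at the transition state. Next comes C8 with a charge of 0.05 e at the reactant end of the path, with C8 with a charge of 0.07 e at the transition state. On the other new bond, C3 with a charge of -0.10 e at the reactant end of the path stands beside C3 with a charge of -0.07 e at the transition state. Its other end shows C9 with a charge of -0.23 e at the reactant end of the path and C9 with a charge of -0.19 e at the transition state.

What does the step cost, and what does it return? The setting, unless another is named: free energy (harmonic, 1 atm), ωB97M-V/def2-TZVP//B3LYP-D3(BJ)/def2-SVP, the gas phase, with a barrier measured from the reactant at its lowest located minimum. For the step as a whole, the calculation gives a reaction energy that comes to -26.3 kcal/mol in free energy (harmonic, 1 atm) between the reactant and the product, each at its lowest located minimum at ωB97M-V/def2-TZVP//B3LYP-D3(BJ)/def2-SVP in the gas phase. The path runs in one stage. Between reactant and saddle point the computed profile places a barrier of 39.5 kcal/mol in free energy (harmonic, 1 atm) above the reactant at its lowest located minimum at ωB97M-V/def2-TZVP//B3LYP-D3(BJ)/def2-SVP in the gas phase. The blind forecast of 28.0 kcal/mol for the barrier in free energy (harmonic, 1 atm) above the reactant at its lowest located minimum at ωB97M-V/def2-TZVP//B3LYP-D3(BJ)/def2-SVP in the gas phase lies 11.5 kcal/mol under the calculated value.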